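Student: How do I read the reaction energy of a beta-lactone that comes apart into two molecules?

Tutor: Start with the drawing and the groups on its reacting atoms: `C[C@@:2]1(C(=O)C(F)(F)F)[CH2:1][C:9](=O)[O:7]1>>C[C:2](C(=O)C(F)(F)F)=[O:7].O=[C:9]=[CH2:1]`. As drawn, from left to right, this step is a [2+2] cycloreversion of a beta-lactone to a ketene and a carbonyl compound. On the left stands one molecule, `C[C@@:2]1(C(=O)C(F)(F)F)[CH2:1][C:9](=O)[O:7]1`, with a four-membered ring made of C1, C2, O7 and C9. C2 carries a methyl group and a trifluoroacetyl group, and it is the stereocentre of the molecule. C1 is a methylene carbon. O7 is the ring oxygen, and C9 holds a second oxygen by a double bond outside the ring, which completes the ester group of the lactone. On the right stand two molecules. The first, `C[C:2](=[O:7])C(=O)C(F)(F)F`, is a diketone: C2 is now a carbonyl carbon with O7 as its oxygen, directly bonded to the carbonyl carbon of the trifluoroacetyl group. The second, `[CH2:1]=[C:9]=O`, is the ketene, with C1 as its methylene end and C9 as its central carbon. Two ring bonds are gone on the product side: C1-C2 breaks, and O7-C9 breaks. The new bonds join atoms that were already neighbours in the ring: C2-O7 rises to a double bond, and C1-C9 rises to a double bond.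

Energies, geometries and harmonic frequencies alike come from B3LYP-D3(BJ)/def2-SVP, gas phase; both reaction energies are taken between the separate, relaxed molecules of the two sides, the reactant side's energy being taken off the product side's; throughout this class one molecule becomes two; each species counts as an ideal gas at 1 atm, 298.15 K. The electronic reaction energy of this step, 31.1 kcal/mol, becomes 12.6 kcal/mol in free energy: the correction amounts to -18.5 kcal/mol. By itself the entropy term is -14.7 kcal/mol: each of the two products has translation and rotation of its own, where the one reactant had a single share; the remaining -3.8 kcal/mol of the correction comes from zero-point energy and thermal enthalpy. Across all classes, over 8,144 computed steps in which one molecule becomes two (none larger than 24 non-hydrogen atoms), the middle one of the corrections is -15.1 kcal/mol; four in five stay between -17.1 kcal/mol and -13.3 kcal/mol; a step of an unknown class can go by this: take 15.1 kcal/mol off its electronic reaction energy, give or take 2.0 kcal/mol. That margin comes from the steps counted, most of which lose a small molecule, and does not hold for every class: many steps that split a molecule take off about 18 kcal/mol. Counting this class alone, 167 steps give a median correction of -17.5 kcal/mol, four in five between -18.4 kcal/mol and -16.9 kcal/mol; this step lies under that range. The finer rule puts the reaction energy in free energy of a further step of the class at its electronic reaction energy less 17.5 kcal/mol, margin 0.9 kcal/mol, that range's farthest reach from its median; it is the correction's spread that the margin measures: how accurate the reaction energy is at this level is another matter. On this step, by the count of molecules alone, 31.1 kcal/mol less 15.1 kcal/mol gives 16.0 kcal/mol, 3.4 kcal/mol from the computed 12.6 kcal/mol: outside the count's margin of 2.0 kcal/mol. The class's rule on this step: 31.1 kcal/mol less 17.5 kcal/mol gives 13.6 kcal/mol, 1.0 kcal/mol from the computed 12.6 kcal/mol, outside the class's margin of 0.9 kcal/mol; here the class's rule comes nearer.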